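`CC(C)[C@@H:4]([CH:1]=[CH2:5])[N+:9](C)(C)[O-:2]`

The bonds to make and break are C5-O2 and C4-N9: `CC(C)[C@@H:4]([CH:1]=[CH2:5])[N+:9](C)(C)[O-:2]>>CC(C)/[CH:4]=[CH:1]\[CH2:5][O:2][N:9](C)C`. The step drawn here, read from left to right, is a [2,3]-Meisenheimer rearrangement of an allylic amine oxide. The reactant is built around N9, which bears two methyl groups, the oxygen O2 and the carbon C4; the drawing gives N9 a formal plus charge and O2 a formal minus charge. C4 is a stereocentre. Besides N9 it carries one hydrogen, an isopropyl group and a vinyl group, made up of C1 and the terminal methylene carbon C5. C5-O2 forms at that terminal carbon, and C4-N9 breaks at the stereocentre. C1-C4 rises to a double bond, and C5-C1 drops to a single bond. The product carries no formal charges: O2 is bonded to C5 and to N9, and N9 bears its two methyl groups and O2. C4 holds the isopropyl group and one hydrogen on the new double bond and is no longer a stereocentre. That double bond is drawn cis, with the isopropyl group and C5 on the same side. The geometries are those optimised in the gas phase, and a solvent model enters by single-point energies on them; every barrier here is an electronic energy at B3LYP-D3(BJ)/def2-SVP; each barrier stands above the reactant at its lowest located minimum. In the gas phase this step's barrier is 15.0 kcal/mol; in a conductor-like polarizable continuum model of toluene it is 17.0 kcal/mol; the shift with the change of medium is +2.0 kcal/mol. In the class as counted, 91 steps, the barrier shifts by a median of +2.4 kcal/mol, in eight of ten steps by +1.1 kcal/mol to +3.1 kcal/mol; this step, itself counted, lies within that span. When a further step of the class is taken up, the barrier in the conductor-like model of toluene is estimated as the one in the gas phase plus 2.4 kcal/mol, plus or minus 1.3 kcal/mol, the span's greatest distance from the median; such a margin leaves the continuum model's own error aside; the margin of this class is larger than half of its median shift (1.3 kcal/mol against 2.4 kcal/mol): in eight of ten counted steps the barrier shifts the same way, by +1.1 kcal/mol at one end and +3.1 kcal/mol at the other, so the class gives the direction and not the size. Carried out on this step, the rule gives 15.0 kcal/mol plus 2.4 kcal/mol, that is 17.4 kcal/mol; in the conductor-like model of toluene the calculation finds 17.0 kcal/mol; the two lie 0.4 kcal/mol apart, inside the margin; the barrier in the gas phase, left as it is, lies 2.0 kcal/mol from the value computed in the conductor-like model of toluene. On the same geometries the more reliable ωB97M-V/def2-TZVP gives this step a gas-phase barrier of 25.3 kcal/mol.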